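`[OH+]=C([C:7](F)=[CH2:2])/[CH:4]=[CH:9]/C(F)(F)F`

Which bonds have to change when this open cation closes to a ring?

One bond has to be made, C2-C9, and none has to be broken, as the labelled reaction shows: `[OH+]=C([C:7](F)=[CH2:2])/[CH:4]=[CH:9]/C(F)(F)F>>OC1=[CH:4][C@@H:9](C(F)(F)F)[CH2:2][C+:7]1F`. Let us read the left side slowly. The central carbon carries the oxygen, and the positive charge is drawn on that oxygen, which also holds a hydrogen. To one side of the central carbon stands C7, which bears a fluorine atom and is double-bonded to the methylene end C2. To the other side stands C4, double-bonded to C9, and C9 carries the trifluoromethyl group. So the chain runs C2, C7, the central carbon, C4, C9, with C2 and C9 as its two outer atoms.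

Now the right side. C2 and C9 are joined, so a ring closes through C7, the central carbon and C4. The drawn product contains a five-membered ring. C2-C7 drops to a single bond, and C4-C9 drops to a single bond. The central carbon now holds a hydroxyl group and is double-bonded to C4, while the positive charge is drawn on C7, which keeps its fluorine. C9 is a stereocentre as drawn, with one hydrogen and the trifluoromethyl group.

As drawn, from left to right, this step is a Nazarov cyclisation.

For the numbers to come, energies are given in electronic energy at B3LYP-D3(BJ)/def2-SVP in the gas phase, unless something else is named, and a barrier is counted from the minimum at the reactant end of the path. As for the bonds, the bond orders are of Wiberg's kind, in the IAO basis.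

Keep your eye on the pair C2 and C9. At 4% of the stretch of the path in which the bonds change the electronic energy at B3LYP-D3(BJ)/def2-SVP in the gas phase is 10.6 kcal/mol above the minimum at the reactant end of the path, with C2-C9 at 2.71 Å (bond order 0.09).

Where does the transition state lie? The transition state lies at 51% of the stretch of the path in which the bonds change.

How high is the barrier that it marks? The calculation finds an 18.2 kcal/mol barrier in electronic energy above the minimum at the reactant end of the path at B3LYP-D3(BJ)/def2-SVP in the gas phase, and beside that stands an 18.7 kcal/mol barrier in electronic energy above the minimum at the reactant end of the path at ωB97M-V/def2-TZVP//B3LYP-D3(BJ)/def2-SVP in the gas phase.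

How far has the bond change come at that saddle point? Judged by how far the bond change has come at the transition state, 37% (under 40% early, over 60% late), the transition state is early; the per cent of the stretch says where it lies on the way, which is another measure. Along the path the bonds change in one stage.

At what point does C2-C9 reach half of its change? C2-C9 reaches half of its change at 59% of the stretch of the path in which the bonds change.

Stay with C2-C9 on the way toward the ring. At 97% of the stretch of the path in which the bonds change the electronic energy at B3LYP-D3(BJ)/def2-SVP in the gas phase is 2.1 kcal/mol below the minimum at the reactant end of the path, with C2-C9 at 1.62 Å (bond order 0.92). The point at 97% of that stretch is not the path's end: its energy stands 9.9 kcal/mol above the minimum at the product end of the path. The step has a reaction energy in electronic energy between the minima at the two ends of the path at B3LYP-D3(BJ)/def2-SVP in the gas phase that comes to -12.0 kcal/mol.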